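Let us begin at the reactant end of the path, where no bond has started to change, and look at what is drawn: `C=CC[N+:7](=[CH2:3])[O-:2].COC(=O)O[CH:4]=[CH2:9]>>C=CC[N:7]1[CH2:3][C@@H:4](OC(=O)OC)[CH2:9][O:2]1`.

The step drawn here, read from left to right, is a 1,3-dipolar cycloaddition of a nitrone to an alkene.

What do you have on the left? Look at the nitrone, `C=CC[N+:7](=[CH2:3])[O-:2]`. Its nitrogen, N7, carries a formal positive charge. N7 has a double bond to the methylene carbon C3, a single bond to O2, and a single bond to an allyl group. O2 carries the formal negative charge and has N7 as its one neighbour. C3, N7 and O2 thus make a chain of three atoms, with C3 and O2 as its two ends.

Now the alkene, `COC(=O)O[CH:4]=[CH2:9]`. Its double bond joins C4 and C9. C9 is a bare methylene end. C4 carries one hydrogen and an oxygen, and that oxygen belongs to a methyl carbonate group: it is bonded to a carbonyl carbon, which also bears a methoxy group. So the substituent of this alkene stands on C4, and C9 has none.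

Which end meets which? Follow the labels across the arrow to the product, `C=CC[N:7]1[CH2:3][C@@H:4](OC(=O)OC)[CH2:9][O:2]1`. C3 is now bonded to C4, and O2 is now bonded to C9. So two bonds form: C3-C4 and O2-C9. In the same step C3-N7 drops to a single bond, and C4-C9 drops to a single bond. N7-O2 is drawn as a single bond on both sides of the arrow. The formal charges on N7 and O2 are gone on the right.

What does the product look like? Walk around its ring of five members: N7, C3, C4, C9, O2, and back to N7. C3 and C9 are methylene carbons of that ring. C4 carries its hydrogen and the methyl carbonate group, and it is drawn with a defined configuration. N7 keeps the allyl group outside the ring, and the double bond of that allyl group is drawn unchanged on both sides.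

And what lies between the two ends of the path? At the saddle point the reacting atoms form a ring of five atoms, and the shape is exo.

Energies are electronic, at B3LYP-D3(BJ)/def2-SVP in the gas phase, counted from the complex of the two partners; how far a bond has come means the share made of its change in Wiberg bond order between the path's two ends. 17.4 kcal/mol is the barrier, -21.6 kcal/mol the reaction energy. The saddle point has C3-C4 at 2.15 Å (bond order 0.40) and O2-C9 at 2.09 Å (bond order 0.38). 40%: so far, on the mean, the two forming bonds have come at the saddle point; over 415 steps of the class, computed alike, the median is 39%, and the middle eight tenths run from 30% to 42%: this step lies inside that span. Of these steps the half with a reaction energy of -20.9 kcal/mol or under has its saddle points at a median of 37%, the other half at 41%: in this class the bonds have come less far at the saddle points of the more downhill steps; this step is of the more downhill half. Its class beside two others computed alike, in the order of their median reaction energies; each gives that median and the median of how far the bonds have come at the saddle points: an intramolecular Diels-Alder reaction, 166 steps: -36.3 kcal/mol, 35%; this step's class, 415 steps: -20.9 kcal/mol, 39%; a [1,5]-sigmatropic shift of a silyl group around a cyclopentadiene ring, 152 steps: +1.4 kcal/mol, 51%. On a next step of this step's class allow for 9 points to either side of the class's median: eight of ten or more of its steps lie within that; less far the more downhill that next step is.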